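`CC(=O)C[S:3]C.C1CC1[CH2:1][Br:8]`

Notes to self on this step. S3 carries a methyl group and a methylene that bears an acetyl group. C1 is a methylene with two neighbours: Br8 and a cyclopropyl ring. The reaction as drawn: `CC(=O)C[S:3]C.C1CC1[CH2:1][Br:8]>>CC(=O)C[S@@+:3](C)[CH2:1]C1CC1.[Br-:8]`. The step drawn here, read from left to right, is a bimolecular alkylation of a sulfide by an alkyl halide to a sulfonium salt. S3-C1 forms and C1-Br8 breaks, and nothing else on the list of bonds changes. S3 starts with two carbons on it and ends with three and a formal positive charge. Br8 ends up as the bromide anion.

What would one guess from these structures alone? The forecaster pictured a backside displacement through a single saddle. No intermediate was expected between the two ends. The forecaster thought the acetyl group would pull some density from the sulfur, and it reasoned that this should raise the barrier. The cyclopropyl ring was thought to leave the back of C1 open, and bromide should be a good leaving group. The forecaster also guessed a value for the barrier above the complex, for a neutral sulfide attacking a primary bromide in a polar medium. The forecaster argued that neutral partners going to separated charges would stretch the carbon-bromine bond while the new sulfur-carbon bond would still be long. The breaking bond should run slightly ahead of the forming one, and the transition state should be central.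

Now for the calculation, with its conventions first: the level is B3LYP-D3(BJ)/ma-def2-SVP (with p functions on hydrogen) in a conductor-like polarizable continuum model of acetonitrile and the energies are given in electronic energy, unless something else is named; a barrier is counted from the complex of the two partners; the geometries were optimised in that medium too. By bond order is meant the Wiberg bond order in the IAO basis.

Where does the transition state lie? The transition state comes at 52% of the stretch of the path in which the bonds change. Look at S3-C1 and C1-Br8 there: at 52% of the stretch of the path in which the bonds change the electronic energy at B3LYP-D3(BJ)/ma-def2-SVP (with p functions on hydrogen) in a conductor-like polarizable continuum model of acetonitrile is 13.1 kcal/mol above the complex of the two partners, with S3-C1 at 2.61 Å (bond order 0.30), C1-Br8 at 2.73 Å (0.32). Concerning the position of the saddle, the blind forecast that the transition state would be central holds: judged by how far the bond changes have come at the transition state, 49% on average (under 40% early, over 60% late), the transition state is central; the per cent of the stretch says where it lies on the way, which is another measure.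

The climb to this point comes out as a 19.8 kcal/mol barrier in electronic energy above the complex of the two partners at ωB97M-V/def2-TZVP//B3LYP-D3(BJ)/ma-def2-SVP (with p functions on hydrogen) in a conductor-like polarizable continuum model of acetonitrile. The path itself carries a 13.1 kcal/mol barrier in electronic energy above the complex of the two partners at B3LYP-D3(BJ)/ma-def2-SVP (with p functions on hydrogen) in a conductor-like polarizable continuum model of acetonitrile. The blind forecast of 22.0 kcal/mol for the barrier in electronic energy above the complex of the two partners at B3LYP-D3(BJ)/ma-def2-SVP (with p functions on hydrogen) in a conductor-like polarizable continuum model of acetonitrile came out 8.9 kcal/mol too high.

How many stages are there on the path? The blind forecast that the path would run in one stage holds: the path has a single stage.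

At the transition state, how do the two bonds stand against each other? At the transition state, S3-C1 is less advanced than C1-Br8. Taking the bonds singly, C1-Br8 reaches half of its change at 39% of the stretch of the path in which the bonds change, and S3-C1 reaches half of its change at 66% of that stretch. As for the sequence, the blind forecast that C1-Br8 would change before S3-C1 along the path has the numbers leaning in its favour: they put C1-Br8 ahead, though not by enough on every measure for a firm call.

Then the same two bonds, S3-C1 and C1-Br8, once again: at 98% of the stretch of the path in which the bonds change the electronic energy at B3LYP-D3(BJ)/ma-def2-SVP (with p functions on hydrogen) in a conductor-like polarizable continuum model of acetonitrile is 2.5 kcal/mol above the complex of the two partners, with S3-C1 at 2.00 Å (bond order 0.84), C1-Br8 at 3.20 Å (0.04). At 98% of that stretch the path is not yet at its end: the energy there lies 8.2 kcal/mol above the minimum at the product end of the path. The calculation gives a reaction energy of -5.7 kcal/mol in electronic energy between the minima at the two ends of the path at B3LYP-D3(BJ)/ma-def2-SVP (with p functions on hydrogen) in a conductor-like polarizable continuum model of acetonitrile.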